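In `O=C(C(F)(F)F)[C:10]1=[CH:6][CH:3]=[CH:1][CH2:13][CH2:4]1`, a six-membered ring, the trifluoroacetyl group sits on C10. C10 is doubly bonded to C6 and singly bonded to C4, one of two adjacent methylene carbons; the other is C13, which is joined to C1. In `C[C:8]#[C:2]C`, each of the triple-bonded carbons C8 and C2 bears a methyl group. The reaction as drawn is `O=C(C(F)(F)F)[C:10]1=[CH:6][CH:3]=[CH:1][CH2:13][CH2:4]1.C[C:8]#[C:2]C>>O=C(C(F)(F)F)[c:10]1[cH:6][cH:3][cH:1][cH:13][cH:4]1.C/[CH:8]=[CH:2]\C`. H13 leaves C13 for C8, and H4 leaves C4 for C2. C13 and C4 are bonded to each other, as are C8 and C2, so the two hydrogens leave adjacent carbons and arrive on adjacent carbons. The ring is then drawn as the benzene ring of `O=C(c1ccccc1)C(F)(F)F`, and the alkyne has become the alkene `C/C=C\C`. As drawn, from left to right, this step is a concerted transfer of two hydrogens from a cyclohexadiene to an alkyne.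

The saddle point and the minima on both sides were optimised at B3LYP-D3(BJ)/def2-SVP, and every other level below is a single point on those structures. How high is the barrier for this hydrogen transfer, what is the reaction energy, and how far do these two numbers differ from level to level? The level here is B3LYP-D3(BJ)/def2-SVP in the gas phase and the kind of energy electronic energy, save where another is named; a barrier is measured from the separated molecules. The optimisation level itself yields a barrier above the separated molecules, in electronic energy at B3LYP-D3(BJ)/def2-SVP in the gas phase that comes to 23.9 kcal/mol. For the overall step, the calculation has a -44.2 kcal/mol reaction energy between the separate, relaxed molecules of the two sides, in electronic energy at B3LYP-D3(BJ)/def2-SVP in the gas phase.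

Next come two single points that share one functional and differ in basis set. The first of the pair yields a barrier above the separated molecules, in electronic energy at M06-2X/6-31G(d)//B3LYP-D3(BJ)/def2-SVP in the gas phase that comes to 33.7 kcal/mol. Its figure for the overall step is a -41.3 kcal/mol reaction energy between the separate, relaxed molecules of the two sides, in electronic energy at M06-2X/6-31G(d)//B3LYP-D3(BJ)/def2-SVP in the gas phase. With B3LYP-D3(BJ)/def2-SVP as the reference, M06-2X/6-31G(d)//B3LYP-D3(BJ)/def2-SVP gives a barrier, counted from the separated molecules, that is 9.8 kcal/mol higher, in electronic energy in the gas phase.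

What does the second basis set give for the same functional? The barrier here is a barrier above the separated molecules, in electronic energy at M06-2X/def2-TZVP//B3LYP-D3(BJ)/def2-SVP in the gas phase that comes to 35.4 kcal/mol, and the overall step comes with a -39.5 kcal/mol reaction energy between the separate, relaxed molecules of the two sides, in electronic energy at M06-2X/def2-TZVP//B3LYP-D3(BJ)/def2-SVP in the gas phase. With B3LYP-D3(BJ)/def2-SVP as the reference, M06-2X/def2-TZVP//B3LYP-D3(BJ)/def2-SVP gives a barrier, counted from the separated molecules, that is 11.5 kcal/mol higher, in electronic energy in the gas phase.

The basis set now stays as it is and the functional changes. One such single point yields a barrier above the separated molecules, in electronic energy at PBE0-D3(BJ)/def2-TZVP//B3LYP-D3(BJ)/def2-SVP in the gas phase that comes to 24.8 kcal/mol. Its overall step carries a -42.4 kcal/mol reaction energy between the separate, relaxed molecules of the two sides, in electronic energy at PBE0-D3(BJ)/def2-TZVP//B3LYP-D3(BJ)/def2-SVP in the gas phase. With B3LYP-D3(BJ)/def2-SVP as the reference, PBE0-D3(BJ)/def2-TZVP//B3LYP-D3(BJ)/def2-SVP moves the barrier, counted from the separated molecules, by no more than 0.9 kcal/mol, which counts as about the same, in electronic energy in the gas phase.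

One further functional on that basis set remains. This last single point yields a barrier above the separated molecules, in electronic energy at ωB97M-V/def2-TZVP//B3LYP-D3(BJ)/def2-SVP in the gas phase that comes to 35.2 kcal/mol. For the overall step, it has a -40.9 kcal/mol reaction energy between the separate, relaxed molecules of the two sides, in electronic energy at ωB97M-V/def2-TZVP//B3LYP-D3(BJ)/def2-SVP in the gas phase. With B3LYP-D3(BJ)/def2-SVP as the reference, ωB97M-V/def2-TZVP//B3LYP-D3(BJ)/def2-SVP gives a barrier, counted from the separated molecules, that is 11.3 kcal/mol higher, in electronic energy in the gas phase.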